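`[BH3-:5][NH3+:6].Fc1ccccc1[C:3](C1CC1)=[O:9]`

H6-O9 forms, H5-C3 forms, H6-N6 breaks and B5-H5 breaks in the labelled reaction `[BH3-:5][NH3+:6].Fc1ccccc1[C:3](C1CC1)=[O:9]>>[BH2:5][NH2:6].Fc1ccccc1[C@H:3](C1CC1)[OH:9]`. The step drawn here, read from left to right, is a transfer of two hydrogens from an amine borane to a carbonyl group.

Two molecules stand on the left. One is `[BH3-:5][NH3+:6]`, in which boron B5 carries three hydrogens, H5 among them, and nitrogen N6 carries three, H6 among them. As drawn, B5 has a formal negative charge and N6 a formal positive one. Neither atom bears a substituent: each is bonded to its hydrogens and to the other. The second molecule is the ketone `[O:9]=[C:3](c1ccccc1F)C1CC1`, whose carbonyl carbon C3 is double-bonded to oxygen O9. Besides that oxygen, C3 carries a cyclopropyl group and a phenyl ring. The ring has a fluorine on the carbon next to the point of attachment. C3 is therefore flanked by two carbons, one belonging to the cyclopropyl group and one to the phenyl ring, while O9 has no other neighbour.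

Now the changes themselves, all of them in the same step. H6-N6 breaks and H6-O9 forms, which moves H6 from nitrogen to the carbonyl oxygen. B5-H5 breaks and H5-C3 forms, which moves H5 from boron to the carbonyl carbon. C3-O9 drops to a single bond. On the right, O9 is the oxygen of a hydroxyl group, and C3 carries four different groups: the former H5, that hydroxyl group, the cyclopropyl group and the fluorinated phenyl ring. The alcohol `O[C@H](c1ccccc1F)C1CC1` is drawn with one configuration at that centre. The other product is `[BH2:5][NH2:6]`, where B5 and N6 remain joined, each with two hydrogens and no formal charge as drawn. The fluorine and the cyclopropyl group stay attached where they were on the left.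

Counted from the complex of the two partners, the energies are electronic, at B3LYP-D3(BJ)/def2-SVP in the gas phase; how far a bond has come is measured by the share made of its change in Wiberg bond order from end to end of the path. The step has a barrier of 13.7 kcal/mol and a reaction energy of -10.5 kcal/mol. The saddle point in numbers: H6-O9 1.35 Å (bond order 0.31), H5-C3 1.40 Å (bond order 0.41), H6-N6 1.16 Å (bond order 0.59) and B5-H5 1.36 Å (bond order 0.52). The 97 steps of its class, computed alike, have a median of 38% for how far the four forming and breaking bonds have come at the saddle point, and eight of ten lie between 35% and 41%; here it is 38% on the mean: this step lies inside that span. Halved at the median of their reaction energies, -15.3 kcal/mol, these steps show a median of 38% at the saddle points of the more downhill half and of 39% in the other half: within a point of each other: in this class the two halves do not part; this step is of the less downhill half. From class to class: of the 87 classes computed alike, the third whose median reaction energies are the most downhill (-107.9 kcal/mol to -31.5 kcal/mol) has its classes' saddle points at a median of 27%, the middle third 39%, the third at the uphill end (-9.5 kcal/mol to +39.7 kcal/mol) 51%; this step's class, at -15.3 kcal/mol, is of the middle third; for related steps textbooks know this direction, the more downhill the earlier the saddle point, as the Hammond postulate. Eight of ten or more of the steps of this step's class keep within 3 points of its median; allow for as much on a next step of the class.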